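Notes to self, the step in question: `c12c(sc(n2)/[C:6](=[CH:8]/c2cc(c(OC)cc2)OC)[CH2:2])cccc1.[CH:5](=[CH2:3])C#N>>c1(/[CH:8]=[C:6](/c2sc3c(n2)cccc3)[CH2:2][CH2:3][CH:5]C#N)ccc(c(c1)OC)OC`.

The forecaster thought of a carbon-centred radical adding to an alkene. What happens here is an addition of a carbon radical to an alkene that carries an acceptor group.

Reading the drawing for myself: the substrate carries a dimethoxyphenyl ring on C8 and a benzothiazole ring on C6, and C2 is a methylene end. In the acrylonitrile the cyano group stands on C5, and C3 is the methylene end. Between the two sides of the drawing, C2-C3 forms and C3-C5 turns into a single bond. The product is drawn with its radical centre on C5.

Now back to the reasoning toward a barrier. The forecaster pictured an allyl-type radical with its spin shared between C2 and C8 across C6. It expected that spin to spread further into the dimethoxyphenyl ring. It expected the cyano group to stabilise the new radical on C5.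

The forecaster judged the polar match favourable. It pictured a mildly nucleophilic radical meeting an alkene with a lowered acceptor orbital, and it reasoned that this should lower the barrier somewhat. The benzothiazole ring was expected to offset part of that effect. The main cost was expected to be the loss of the allyl delocalization. The forecaster reasoned that this would leave the step only moderately exothermic, and that it would make the transition state intrinsically higher. The forecaster assumed that stacking and dipole attraction would bind the two partners before reaction. It reasoned that this binding would add to the apparent barrier.

For the forming bond, the forecaster started from the usual range for radical additions. It reasoned that a stabilised radical and a modest exothermicity should put the transition state slightly later than for a reactive alkyl radical.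

Now the calculation. The neural network potential OrbMol v2 produced both energies and geometries. Counting starts at the complex of both partners, with gas-phase electronic energy.

The computation shows a barrier of 13.9 kcal/mol. The blind forecast of 15.0 kcal/mol for the barrier was 1.1 kcal/mol too high. This step carries a reaction energy of -14.1 kcal/mol from start to end of the path. The barrier counts from a single arrangement and conformer of the partners, and a lower one is not ruled out.

Now the geometry, bond by bond. The alkene of the acrylonitrile shows a C3-C5 length of 1.33 Å at the reactant end, C3-C5 measuring 1.37 Å at the saddle point and C3-C5 measuring 1.49 Å in the path's last minimum. On the substrate side, the methylene end has C6-C2 of length 1.36 Å at the path's reactant end, C6-C2 measuring 1.43 Å at the transition state and C6-C2 measuring 1.50 Å at the product end. Right next to it stand C8-C6 measuring 1.42 Å at the path's start, C8-C6 measuring 1.37 Å in the transition state and C8-C6 measuring 1.34 Å at the path's end.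

The new bond itself has C2-C3 at 1.55 Å at the path's end and C2-C3 measuring 2.16 Å at the saddle. The guess of 2.24 Å for C2-C3 was 0.08 Å too long. The potential imitates ωB97M-V/def2-TZVPD.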